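Notes to self on the ring contraction `C[C:7]1=[N:6][C:4](=O)[N:9](C)C1>>C[C:7]1([N:6]=[C:4]=O)C[N:9]1C`. What the forecaster could see: the two drawn structures, the list of bonds that change, the method and the medium. What it could not see: any energy, any length, any bond order from the calculation.

Reading the structures. The reactant `C[C:7]1=[N:6][C:4](=O)[N:9](C)C1` is a five-membered ring. N9 carries a methyl group and is bonded to the carbonyl carbon C4. C4 is bonded to N6, and N6 is double-bonded to C7, which carries the other methyl group. In the product `C[N:9]1C[C:7]1(C)[N:6]=[C:4]=O` N9 sits in a three-membered ring with C7 and the methylene carbon, and N6 carries C4 as part of an isocyanate group. So N9-C7 forms and N9-C4 breaks. C7-N6 drops to a single bond and C4-N6 rises to a double bond. The reacting atoms N9, C4, N6 and C7 make a ring of four atoms at the transition state.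

The forecast, retold. The forecaster reasoned that the lone pair on N9 is spread into the carbonyl group, so that N9 should be a poor nucleophile toward C7. It reasoned that the step gives up a delocalized five-membered ring for a three-membered ring plus a cumulene, and that no gain in bond strength would pay for this. The forecaster concluded that the transition state should look like the product, with N9 expected to be mostly detached from C4. It pictured N9 sliding across the N6 bridge, with both partial bonds expected to be long. The forecaster thought that N9-C7 would be the longer of the two because closing the small ring should be the hardest part of the motion. The barrier was expected to lie above what ordinary thermal rearrangements need.

Now the calculation, geometry first. For the new bond the saddle point has N9-C7 measuring 1.74 Å at the transition state; the forecast of 2.05 Å for N9-C7 is 0.31 Å longer than the calculated value. For the bond being given up the calculation gives N9-C4 measuring 1.62 Å; the forecast of 1.95 Å for N9-C4 is 0.33 Å longer than the calculated value. The saddle point itself carries a single imaginary frequency of 414i cm-1.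

Next question: how far have the bonds come? A convention is needed here: by bond order is meant the Wiberg bond order in the IAO basis, by charge the IAO charge, at B3LYP-D3(BJ)/def2-SVP. The calculation finds that N9-C7 has made 58% of its change in bond order at the transition state, and that N9-C4 has made 40% of its change in bond order. On average the two forming and breaking bonds stand at 49% of their change in bond order. On the position of the transition state: the blind forecast that the transition state would be late does not hold: this is a central transition state.

Finally the height. Convention for energies: barriers are counted from the minimum at the reactant end of the path; unless something else is named they are given in electronic energy, in the gas phase, at M06-2X/def2-TZVP//B3LYP-D3(BJ)/def2-SVP. The calculation gives a barrier of 65.8 kcal/mol in electronic energy above the minimum at the reactant end of the path at M06-2X/def2-TZVP//B3LYP-D3(BJ)/def2-SVP in the gas phase. On the barrier: the blind forecast of 56.0 kcal/mol for the barrier in electronic energy above the minimum at the reactant end of the path at M06-2X/def2-TZVP//B3LYP-D3(BJ)/def2-SVP in the gas phase lies 9.8 kcal/mol under the calculated value.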